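Start from the drawings: `[H]/N=[C:8]1\CC(=C)[NH:9]1.[H][H]>>[H]/N=[CH:8]\CC(=C)[NH2:9]` is the first reaction, and `[H]/N=[CH:12]/[C:2](N)=O.C[C:1](N)=[O:10]>>[H]/N=[CH:12]/[C:1](C)(N)[O:10][C:2](N)=O` is the second reaction. Which stands higher in electronic energy, the barrier for hydrogen opening the four-membered ring or the barrier for an amide carbonyl inserting into a carbon-carbon bond, and do the two still lie apart in free energy?

A sceptic checks the atoms one by one, and the first reaction comes up for that check now. Its ring partner has four ring atoms, and they can be walked in turn. C8 bears an imine nitrogen on a double bond, and that nitrogen carries a hydrogen. The next ring atom is a methylene carbon. Next comes a carbon with a methylene end on a double bond outside the ring. N9 closes the ring back to C8 and bears one hydrogen of its own. The other partner is plain hydrogen, Ha bonded to Hb, with no group on it at all.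

Which bonds must change? Ha-Hb breaks. N9-C8 breaks. C8-Hb forms. N9-Ha forms. That makes two bonds that form and two that break, and the product side can be checked atom by atom. C8 ends as an imine carbon carrying Hb, still joined to the methylene carbon and still double-bonded to its nitrogen. N9 ends as an amino group, with Ha beside the hydrogen it already had, and it sits on the carbon that keeps its methylene end. The two carbon-carbon bonds of the ring stay in place. What stands at the end is an open chain, with an imine at one end and an amino group on a carbon-carbon double bond at the other.

The second reaction gets the same check. C12 bears a hydrogen and an imine nitrogen with a hydrogen of its own, and C12 is joined to C2. C2 is a carbonyl carbon with an amino group, so this partner is an amide with the imine carbon on its carbonyl carbon. The other partner is an amide too: C1 carries a methyl group, an amino group and a double bond to O10.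

Here the list reads differently. C1-C12 forms. O10-C2 forms. C2-C12 breaks. C1-O10 drops to a single bond. At the end C1 holds four single bonds, to the methyl group, the amino group, O10 and C12. O10 now bridges C1 and C2. C2 keeps its amino group and its own carbonyl oxygen. C12 keeps its hydrogen and its imine nitrogen, and its carbon partner is now C1.

Now the two drawings side by side. Counting carbon, nitrogen and oxygen, the first reaction holds six atoms and the second reaction nine. Oxygen appears in the second reaction and nowhere in the first. A ring stands among the starting structures of the first reaction, and the second reaction has none on either side of the arrow. Both drawings carry an imine group with its hydrogen, and that group stays whole in each. At the transition state of each reaction the reacting atoms form a ring of four atoms. Three of the four changing bonds in the ring opening end at Ha or Hb. In the second reaction the changing bonds run among C1, C2, C12 and O10, and every hydrogen stays where it was drawn. Side by side, one or more of the bonds that form or break in the first reaction end at a hydrogen atom, in the second reaction none does; both start from two molecules and end as one; the two are paired because their electronic barriers lie within 5.0 kcal/mol, their heavy atoms within three, they share no molecule and are not of one class.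

All barriers here stand at ωB97M-V/def2-TZVP on geometries from B3LYP-D3(BJ)/def2-SVP in the gas phase; each barrier is counted from the separated molecules. A frequency calculation at B3LYP-D3(BJ)/def2-SVP gives the zero-point and thermal terms; the temperature is 298.15 K.

From electronic energy to free energy, the first reaction's barrier in kcal/mol reads 75.4 (electronic energy), 76.9 (zero-point energy added), 75.0 (enthalpy), 83.9 (free energy, harmonic, 1 atm), 82.0 (free energy, low modes after Grimme, 1 M). The second reaction's barrier in kcal/mol: electronic energy 70.7; with zero-point energy 71.0; enthalpy 69.9; free energy (harmonic, 1 atm) 85.4; free energy (low modes after Grimme, 1 M) 83.0.

Moving the standard state from 1 atm to 1 M lowers both free-energy barriers by 1.9 kcal/mol at 298.15 K (RT ln 24.46): in each reaction two molecules become one saddle point. What is left of the last step once the standard state is set aside, 0.0 in the first reaction and -0.5 kcal/mol in the second, is the low modes' treatment after Grimme.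

In electronic energy the first reaction's barrier is the higher by 4.7 kcal/mol; in free energy (low modes after Grimme, 1 M) the two lie within 1.0 kcal/mol of each other: the gap has closed to within that mark. Zero-point energy gives +1.2, the step to enthalpy -0.8, the step to free energy -6.6 and the last step +0.5 kcal/mol to the first reaction's barrier less the second's: in sum -5.7 kcal/mol, from +4.7 kcal/mol in electronic energy to -1.0 kcal/mol in free energy (low modes after Grimme, 1 M); a plus raises the first reaction's barrier against the second's. The largest of the four parts is that of the step to free energy; among pairs of this kind (a hydrogen at the changing bonds in one reaction alone; both from two molecules to one) chosen as this one is, computed alike, in which one step leads at all, it is that step in 42 of every 100; the parts of the step to free energy and of zero-point energy have opposite signs. Going from enthalpy to free energy (harmonic, 1 atm) moves the second reaction's barrier by +15.5 and the first reaction's by +8.9 kcal/mol: the second reaction's step is the higher by 6.6 kcal/mol. The first reaction: translation +8.4, rotation +0.9, vibrations -0.4 kcal/mol: together the step of +8.9 kcal/mol from enthalpy to free energy (harmonic, 1 atm). The second reaction: translation +10.8, rotation +6.1, vibrations -1.4 kcal/mol: together the step of +15.5 kcal/mol from enthalpy to free energy (harmonic, 1 atm). From the motion of whole molecules (translation and rotation) come 7.6 kcal/mol between the two steps, and 1.0 kcal/mol of that is taken back by the vibrations; the larger of the two differences comes from the motion of whole molecules in 82 of 100 pairs of this kind in which this step leads. In 67 of 100 pairs of this kind the zero-point step is the lower where a hydrogen is among the atoms whose bonds form or break; in this pair it is the other way round; here every pair of the kind is counted, whichever step leads, and only the two zero-point steps are compared.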